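`O=C[C:3](C=O)=[S+:1][O-:7].C[C:8]#[C:6]Br`

The bonds we have to make are C3-C6 and O7-C8, and the drawing on our board is `O=C[C:3](C=O)=[S+:1][O-:7].C[C:8]#[C:6]Br>>C[C:8]1=[C:6](Br)[C:3](C=O)(C=O)[S:1][O:7]1`. The step drawn here, read from left to right, is a 1,3-dipolar cycloaddition of a sulfine (a thiocarbonyl oxide) to an alkyne. Partner A is `O=C[C:3](C=O)=[S+:1][O-:7]`, which bears S1, C3 and O7, and partner B is `C[C:8]#[C:6]Br`, which bears C6 and C8. Let us look at what sits on the reacting atoms. C3 carries two aldehyde groups and is tied to S1 by a double bond, C6 carries the bromine, and C8 carries the methyl group. No bond is drawn as breaking outright. C3-S1 drops to a single bond, and C6-C8 drops to a double bond. The drawn product holds a ring of five atoms: S1, O7, C8, C6 and C3.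

That leaves us with several open questions. How far have the two new bonds come at the saddle point, and does one of them run ahead? Which partner gives electrons? What does it cost to bend each partner into shape? How high is the climb, and where does the step end?

We take the geometry to begin with. At the saddle point the optimised structure has lengths of 2.30 Å for C3-C6 and 2.09 Å for O7-C8 at the transition state. The path ends with C3-C6 at 1.51 Å at the product end of the path and O7-C8 at 1.36 Å. To put progress on a scale, we note that the charges are IAO charges and the bond orders are of Wiberg's kind, in the IAO basis, at B3LYP-D3(BJ)/def2-SVP. On that scale, C3-C6 has covered 27% of the way to its product bond order at the transition state, and O7-C8 has covered 29% of the way to its product bond order. Which of the two has come further? O7-C8 and C3-C6 are about equally far along at the transition state. Around the new bonds we find a C3-S1 bond order of 1.27 at the transition state, a C6-C8 bond order of 2.33 and an S1-O7 bond order of 1.18. Where does this saddle point lie between the two ends? This is an early transition state. Looking along the whole path, along the path the bonds change in one stage.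

Now for the electrons. Partner B has given up 0.11 e of charge at the transition state, and partner A has taken up 0.11 e of charge at the transition state. On the orbital side of the board, the gap from the HOMO of partner B to the LUMO of partner A at B3LYP-D3(BJ)/def2-SVP, 2.5 eV, is smaller than the gap from the HOMO of partner A to the LUMO of partner B at B3LYP-D3(BJ)/def2-SVP, 7.9 eV.

We turn next to energies, and here unless the sentence names something else, read every energy as electronic energy at ωB97M-V/def2-TZVP on geometries from B3LYP-D3(BJ)/def2-SVP in the gas phase and every barrier as measured from the complex of the two partners. What does the bending cost? For our two partners, the electronic distortion energy of partner B at B3LYP-D3(BJ)/def2-SVP in the gas phase, 14.4 kcal/mol, is larger than that of partner A, 10.3 kcal/mol. Once bent, they meet with an electronic interaction energy of -13.8 kcal/mol between the two distorted partners at the transition state at B3LYP-D3(BJ)/def2-SVP in the gas phase. How high is the climb, then? The calculation gives a barrier of 26.5 kcal/mol at ωB97M-V/def2-TZVP//B3LYP-D3(BJ)/def2-SVP in the gas phase, in electronic energy, above the complex of the two partners. At the far end of the step we arrive at a reaction energy of -49.4 kcal/mol at ωB97M-V/def2-TZVP//B3LYP-D3(BJ)/def2-SVP in the gas phase, in electronic energy, between the minima at the two ends of the path.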